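The bonds to be made in `O=C1CC[N+:4](=[CH2:9])[N-:2]1.C[C:1](CO)=[CH2:6]>>C[C@@:1]1(CO)[CH2:9][N:4]2CCC(=O)[N:2]2[CH2:6]1` are C9-C1 and N2-C6, while C9-N4 drops to a single bond and C1-C6 drops to a single bond. As drawn, from left to right, this step is a 1,3-dipolar cycloaddition of an azomethine imine to an alkene. The first molecule, `[CH2:9]=[N+:4]1CCC(=O)[N-:2]1`, has a five-membered ring made up of N2, N4, a carbonyl carbon and two methylene carbons. N4 carries the formal positive charge and the double bond to C9, a methylene carbon outside the ring. N2 carries the formal negative charge and is bonded to the carbonyl carbon. The second molecule, `[CH2:6]=[C:1](C)CO`, is an alkene: its inner carbon C1 bears a methyl group and a hydroxymethyl group, and its terminal carbon C6 is a methylene end. The product, `C[C@@:1]1(CO)[CH2:9][N:4]2CCC(=O)[N:2]2[CH2:6]1`, holds a new five-membered ring of C1, C9, N4, N2 and C6, which shares both nitrogen atoms with the old ring. In it C1 is a quaternary carbon bonded to C9 and C6 beside its two groups, and both nitrogen atoms are neutral. Harmonic frequencies, geometries and energies all come from B3LYP-D3(BJ)/def2-SVP, gas phase; both barriers are heights above the separated molecules; throughout this class two molecules meet at the saddle point. Zero-point energy is what a molecule's vibrations keep at absolute zero; a barrier takes in its change from starting point to saddle point. This step has an electronic barrier of 6.3 kcal/mol; with zero-point energy it stands at 8.1 kcal/mol: a correction of +1.8 kcal/mol. Counted over 339 of the class's steps, the correction has a median of +1.6 kcal/mol; the middle four fifths reach from +1.2 kcal/mol to +1.8 kcal/mol; the step told here lies at the upper end of that range. The rule to carry over: electronic barrier plus 1.6 kcal/mol gives the barrier with zero-point energy, within 0.4 kcal/mol for at least four in five counted steps. 6.3 kcal/mol plus 1.6 kcal/mol makes 7.9 kcal/mol; computed: 8.1 kcal/mol; the gap, 0.2 kcal/mol, lies inside the margin.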